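`C/[N:8]=[C:3](\C1CC1)[CH-:5][N+:2]#[C:9]c1ccc(Br)cc1`

Today one position changes and everything else in the molecule stays put: the group on C9. Six groups are tried there: 4-bromophenyl, 3-cyanophenyl, 4-chlorophenyl, 3-fluorophenyl, 3-chlorophenyl and 3,5-difluorophenyl. Each of them is a phenyl ring with something on it. What varies is which substituent that ring carries and where it stands.

Let us start with one case, the 4-bromophenyl member, drawn as a whole reaction: `C/[N:8]=[C:3](\C1CC1)[CH-:5][N+:2]#[C:9]c1ccc(Br)cc1>>C[n:8]1[c:3](C2CC2)[cH:5][n:2][c:9]1-c1ccc(Br)cc1`. What do you see on the left? Read along the chain. N8 carries a methyl group and a double bond to C3. C3 carries a cyclopropyl ring and a single bond to C5. C5 carries one hydrogen and the formal negative charge. N2, its neighbour, has the formal positive charge and a triple bond to C9, and C9 carries the aryl group. The two ends of this chain are N8 and C9.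

What has to happen? One bond forms, C9-N8, and as drawn no bond breaks. Now go round the new ring on the right: N8, C3, C5, N2, C9, and back to N8. Count it on a clean drawing of the product and you find a ring of five members, two of them nitrogen atoms, with the methyl group, the cyclopropyl ring and the aryl group as substituents. Nothing is lost and nothing is added, as reactant and product hold the same atoms. All six members share this change, and all six keep the methyl group on N8, the cyclopropyl ring on C3 and the hydrogen on C5.

Where, then, do the members differ? C9 is the atom that takes up the new bond, and the aryl group hangs directly on it. None of the varied substituents is attached to a reacting atom; each one sits on the aryl ring. Sort them by place. The 4-bromophenyl and 4-chlorophenyl members carry a halogen para to the bond to C9. The 3-cyanophenyl, 3-fluorophenyl and 3-chlorophenyl members carry one group meta to that bond. The 3,5-difluorophenyl member carries two fluorine atoms, both meta: its reactant is `C/N=C(/[CH-][N+]#Cc1cc(F)cc(F)c1)C1CC1` and its product is `Cn1c(C2CC2)cnc1-c1cc(F)cc(F)c1`. You can also sort by element. Five of the six carry halogen, and the cyano group of the 3-cyanophenyl member, `C/N=C(/[CH-][N+]#Cc1cccc(C#N)c1)C1CC1`, is the one substituent without it.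

That leaves you with some open questions. How high is the barrier to closing this ring? Does the place of the substituent show in it? Does the element, when you hold the place constant? And which other quantity changes from member to member along with the barrier?

We need our ground rules for the numbers. Here the level is ωB97M-V/def2-TZVP//B3LYP-D3(BJ)/def2-SVP in the gas phase, energies are told in electronic energy and a barrier is measured from the minimum at the reactant end of the path, save where something else is named.

Now set the six barriers side by side, in rising order of the barrier in electronic energy above the minimum at the reactant end of the path at ωB97M-V/def2-TZVP//B3LYP-D3(BJ)/def2-SVP in the gas phase: the 3-chlorophenyl member, 2.2 kcal/mol, and the 3,5-difluorophenyl member, 2.3 kcal/mol, and the 3-cyanophenyl member, 2.3 kcal/mol, and the 3-fluorophenyl member, 2.6 kcal/mol, and the 4-bromophenyl member, 2.9 kcal/mol, and the 4-chlorophenyl member, 2.9 kcal/mol, about the same. Across that list you have a range of 0.7 kcal/mol between the lowest and the highest value of the barrier in electronic energy above the minimum at the reactant end of the path at ωB97M-V/def2-TZVP//B3LYP-D3(BJ)/def2-SVP in the gas phase in the series. Find the two para members in it, then the meta members, and see where each of your groups has landed.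

What else changes from member to member? Take the reaction energy, one group of members at a time. Begin with the para pair. One of them closes its ring with a reaction energy of -68.6 kcal/mol in electronic energy between the minima at the two ends of the path at ωB97M-V/def2-TZVP//B3LYP-D3(BJ)/def2-SVP in the gas phase for the 4-bromophenyl member. Its partner comes with a reaction energy of -68.6 kcal/mol in electronic energy between the minima at the two ends of the path at ωB97M-V/def2-TZVP//B3LYP-D3(BJ)/def2-SVP in the gas phase for the 4-chlorophenyl member. Among the single meta groups you meet a reaction energy of -69.1 kcal/mol in electronic energy between the minima at the two ends of the path at ωB97M-V/def2-TZVP//B3LYP-D3(BJ)/def2-SVP in the gas phase for the 3-cyanophenyl member. Next stands a reaction energy of -68.7 kcal/mol in electronic energy between the minima at the two ends of the path at ωB97M-V/def2-TZVP//B3LYP-D3(BJ)/def2-SVP in the gas phase for the 3-fluorophenyl member. Then comes a reaction energy of -68.1 kcal/mol in electronic energy between the minima at the two ends of the path at ωB97M-V/def2-TZVP//B3LYP-D3(BJ)/def2-SVP in the gas phase for the 3-chlorophenyl member. The ring with two fluorine atoms has a reaction energy of -69.2 kcal/mol in electronic energy between the minima at the two ends of the path at ωB97M-V/def2-TZVP//B3LYP-D3(BJ)/def2-SVP in the gas phase for the 3,5-difluorophenyl member. Hold those six values against the barrier list yourself.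

Now the bonds. By bond order is meant the Wiberg bond order in the IAO basis, at B3LYP-D3(BJ)/def2-SVP. In the computed bond orders along the path, C5-C3 gains double-bond character and C3-N8 drops to a single bond, while C9-N2 is drawn triple in the reactant and stands as a ring bond in the product.

How far along is the ring closure at the saddle point? The transition state is early in all six members. And how long is the new bond at that point? Take the para pair again: the optimised structures have a C9-N8 distance of 2.73 Å at the transition state of the 4-bromophenyl member and a C9-N8 distance of 2.73 Å at the transition state of the 4-chlorophenyl member. The single meta groups give a C9-N8 distance of 2.69 Å at the transition state of the 3-cyanophenyl member, a C9-N8 distance of 2.75 Å at the transition state of the 3-fluorophenyl member and a C9-N8 distance of 2.68 Å at the transition state of the 3-chlorophenyl member. The ring with two fluorine atoms shows a C9-N8 distance of 2.71 Å at the transition state of the 3,5-difluorophenyl member.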